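Note to self on the acetyl shift in `C/C=C(/CO)OC(C)=O`. What the forecaster could see: the two drawn structures, the list of bonds that change, and the method that was going to be used. What it could not see: any length, bond order or energy from the calculation. Whole reaction with labels, to keep the atoms straight: `C[C:6](=O)[O:1]/[C:3](CO)=[CH:7]\C>>C[C:6](=O)[CH:7](C)[C:3](CO)=[O:1]`.

Reading the drawings myself. In the reactant the acetyl carbon C6 hangs on O1, and O1 sits on C3, which is double bonded to C7. C3 also carries the hydroxymethyl group, and C7 carries a methyl group. In the product `C[C:6](=O)[CH:7](C)[C:3](=[O:1])CO` the acetyl carbon is bonded to C7. So C7-C6 forms and C6-O1 breaks. Alongside this, C3-O1 rises to a double bond and C7-C3 drops to a single bond. The reacting atoms O1, C3, C7 and C6 make a ring of four atoms at the transition state.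

Now the forecast, in short. The forecaster reasoned that a four-atom ring is an awkward arrangement for a migrating carbon, since that carbon would have to hold on to both O1 and C7. It thought the acetyl carbon should be able to take up electron density from C7, and it expected this to help somewhat. The forecaster judged the hydroxymethyl group on C3 to matter little to the barrier. In the forecaster's view the barrier should therefore lie above what ordinary pericyclic steps cost. For the geometry, the forecaster pictured both changing bonds engaged in the tight ring, with the breaking bond expected to be stretched and the forming bond expected to be somewhat longer than that. The forecaster thought the tight ring and a moderate release of energy should put the transition state in the central class.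

The RGD1 data set gives the saddle point and the energies: electronic energies at B3LYP-D3/TZVP in the gas phase, each side as the set optimised it. Ours, on the set's geometries, are the bond orders (Wiberg, IAO basis) and the IAO charges, at B3LYP-D3(BJ)/def2-SVP. The set assigned the saddle point to this reaction with a trained classifier, and it reports no path followed from it at a DFT level.

Geometry comes up before the energies. For the new carbon-carbon contact, the optimised saddle point has C7-C6 measuring 2.18 Å at the transition state. On that distance, the forecast of 2.20 Å for C7-C6 was 0.02 Å too long, which counts as a hit. The bond between the acetyl carbon and the oxygen comes out with C6-O1 measuring 1.87 Å. The forecast of 1.98 Å for C6-O1 was 0.11 Å too long, which counts as a hit.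

Next question: how far has each bond come in bond order? The Wiberg analysis shows a C7-C6 bond order of 0.33 and a C6-O1 bond order of 0.40. Expressed as shares of the change: C7-C6 has made 35% of its change in bond order, and C6-O1 has made 61% of its change in bond order. C6-O1 is further along than C7-C6 at the transition state. The two bonds that only shift order, worth noting for later, show a C3-O1 bond order of 1.35 at the transition state and a C7-C3 bond order of 1.35. For the pair that forms and breaks, the two forming and breaking bonds have made 48% of their change in bond order on average. Regarding the look of the transition state, the blind forecast that the transition state would be central holds: the saddle point is central.

Energies to finish. Product against reactant, the data set has a reaction energy of -4.0 kcal/mol. For the way back there is a 52.2 kcal/mol reverse barrier above the product. In the forward direction the calculation finds a 48.3 kcal/mol barrier above the reactant. Set against this number, the blind forecast of 45.0 kcal/mol for the barrier was 3.3 kcal/mol too low.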